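Bonds to make and break, by label, in `CC(C)[C:4]1=[C:1](C)[CH2:2][N:3]=[N:7][CH2:6]1>>CC(C)[C:4]([C:1](C)=[CH2:2])=[CH2:6].[N:7]#[N:3]`: C6-N7 and C2-N3 break, and every bond on the right joins atoms already joined on the left. The step drawn here, read from left to right, is a retro-Diels-Alder loss of dinitrogen from a 3,6-dihydropyridazine to a diene.

The reactant is a six-membered ring with two neighbouring nitrogens in it. Going round by label: C4 and C1 share the ring's carbon-carbon double bond, C1 is joined to the methylene carbon C2, C2 to N3, N3 to N7 by a double bond, N7 to the methylene carbon C6, and C6 back to C4. C4 carries an isopropyl group and C1 a methyl group; C2 and C6 each carry two hydrogens.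

The product side has two separate molecules. One is dinitrogen, `[N:7]#[N:3]`, where each nitrogen has the other as its only partner: N3-N7 rises to a triple bond. The other is the open-chain diene `[CH2:2]=[C:1](C)[C:4](=[CH2:6])C(C)C`, with its four chain carbons in the order C6, C4, C1, C2. C6-C4 rises to a double bond, C1-C2 rises to a double bond, and C4-C1 drops to a single bond, with C6 and C2 as the two methylene ends.

Reaction energies are differences between the separate, relaxed molecules of the two sides; the two levels differ in how the energy is computed, not in the structures: the geometries are those of B3LYP-D3(BJ)/def2-SVP; electronic energies in the gas phase are used throughout. This step's reaction energy is -27.7 kcal/mol at B3LYP-D3(BJ)/def2-SVP and -34.0 kcal/mol at ωB97M-V/def2-TZVP; that is a shift of -6.3 kcal/mol. Over 345 counted steps of this class, the shift has a median of -5.0 kcal/mol, eight of ten from -6.5 kcal/mol to -3.4 kcal/mol; this step is among those counted and lies inside that span. With a further step of this class in hand, the class's rule gives that step's reaction energy at ωB97M-V/def2-TZVP as the one at B3LYP-D3(BJ)/def2-SVP less 5.0 kcal/mol, with a margin of 1.6 kcal/mol, that span's farthest reach from its median; such a margin covers the move from one level to the other and says nothing of the error left at the second. For this step the rule yields -27.7 kcal/mol less 5.0 kcal/mol, that is -32.7 kcal/mol, where ωB97M-V/def2-TZVP gives -34.0 kcal/mol, 1.3 kcal/mol away, inside the margin.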